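A: Start with what is drawn. The reactant is `C/[C:6](=[CH:5]\O)[C:9](=[O:1])[C:7](=O)O`. C6 bears a methyl group, is double-bonded to C5 and single-bonded to the ketone carbon C9. C5 bears a hydrogen and a hydroxyl group. C9 has its oxygen O1 and is bonded to C7, the carbon of the carboxylic acid group.

B: And the product?

A: It is `C[C:6](=[C:9]=[O:1])[C@H:5](O)[C:7](=O)O`. C7 now sits on C5, which keeps its hydroxyl group and has four single bonds. C9 is left with two neighbours, C6 and O1, each drawn with a double bond.

B: So the carboxyl carbon moves from one end of a three-carbon chain to the other.

A: Yes. C7-C5 forms and C7-C9 breaks. C6-C5 drops to a single bond, and C9-C6 rises to a double bond. At the transition state C7, C9, C6 and C5 make a four-membered ring, with O1 outside it.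

B: What would one say from the structures alone?

A: The forecaster reasoned that C5 is fed with electrons by its hydroxyl group and that C7 is electrophilic, but it was mistaken about C5, since the hydroxyl group makes C6 the nucleophilic carbon. From that mistaken premise it expected C5 to attack C7 while the old bond was still intact. The forecaster thought that the old bond would let go only after the new one was largely built. The path should then run in two stages through a single transition state, making followed by breaking.

B: And the position of the saddle point, and its height?

A: The forecaster judged the step to be costly and uphill, and it reasoned that the ketene is a high-energy species and that conjugation would be given up. An uphill step should put the transition state late. For the height, the forecaster weighed the cost of the small ring against the help it expected from the attacking carbon.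

B: Then follow the path. Conventions?

A: Two of them: unless something else is named, an energy here is an electronic energy at B3LYP-D3(BJ)/def2-SVP in the gas phase, and a barrier is counted from the minimum at the reactant end of the path, and by bond order is meant the Wiberg bond order in the IAO basis.

B: Where do C7 and its two partners stand near the start of the stretch?

A: In the calculation, at 4% of the stretch of the path in which the bonds change the electronic energy at B3LYP-D3(BJ)/def2-SVP in the gas phase is 45.9 kcal/mol above the minimum at the reactant end of the path, with C7-C5 at 2.37 Å (bond order 0.03), C7-C9 at 1.66 Å (0.82).

B: Now look at the same two distances near the far end.

A: There, at 97% of that stretch the energy is 39.6 kcal/mol, with C7-C5 at 1.70 Å (bond order 0.84), C7-C9 at 2.50 Å (0.02).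

B: Between those points lies the top. How high is it?

A: The saddle point means a barrier of 77.1 kcal/mol in electronic energy above the minimum at the reactant end of the path at B3LYP-D3(BJ)/def2-SVP in the gas phase. On the same geometries the second functional gives a barrier of 76.7 kcal/mol in electronic energy above the minimum at the reactant end of the path at ωB97M-V/def2-TZVP//B3LYP-D3(BJ)/def2-SVP in the gas phase.

B: Set that against the blind number.

A: The blind forecast of 40.0 kcal/mol for the barrier in electronic energy above the minimum at the reactant end of the path at B3LYP-D3(BJ)/def2-SVP in the gas phase came out 37.1 kcal/mol too low.

B: Where on the stretch does the top lie?

A: The computed path says that the transition state comes at 45% of the stretch of the path in which the bonds change. As to its character, the blind forecast that the transition state would be late does not hold: judged by how far the bond changes have come, the transition state is central.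

B: What about the sequence of the two bonds to C7?

A: On that question, the forecast that C7-C5 would change before C7-C9 along the path stays open: the calculation does not settle it.

B: And the number of stages?

A: The forecast that the path would run in two stages does not hold: along the path the bonds change in one stage.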